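`C[SiH:1](C)[CH2:4][C:5](c1ccc(C=O)cc1)=[O:7]`

In the reactant, Si1 carries two methyl groups and a hydrogen and is bonded to the methylene carbon C4. C4 is bonded to the carbonyl carbon C5, which also bears O7 and a benzene ring, and that ring holds a formyl group para to C5. The reaction as drawn is `C[SiH:1](C)[CH2:4][C:5](c1ccc(C=O)cc1)=[O:7]>>C[SiH:1](C)[O:7][C:5](c1ccc(C=O)cc1)=[CH2:4]`. Si1-O7 forms and Si1-C4 breaks, while C5-O7 drops to a single bond and C4-C5 rises to a double bond. The step drawn here, read from left to right, is a 1,3-shift of a silyl group from carbon to oxygen.

The forecaster pictured one concerted shift through a cyclic arrangement of Si1, C4, C5 and O7. The forecaster reasoned that silicon bound to carbon and oxygen at once should be within reach, since silicon readily expands its coordination. The forecaster thought the small groups on silicon would leave room for this. It reasoned that the para-formyl group would make C5 more electrophilic and O7 a slightly poorer donor, and it judged that the two effects would roughly offset. The forecaster still expected so much bond reorganization in one shift to carry a real cost. For the overall energy, the forecaster argued that trading a silicon-carbon bond for a silicon-oxygen bond should be strongly favorable. It expected a cost from turning the carbonyl double bond into a carbon-carbon double bond and a carbon-oxygen single bond, and it expected conjugation of the product with the ring to recover part of that cost. The forecaster concluded that the step should be clearly downhill.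

Energies can now enter. What follows is electronic energy at ωB97M-V/def2-TZVP on geometries from B3LYP-D3(BJ)/def2-SVP in the gas phase wherever nothing else is named, with each barrier counted from the reactant at its lowest located minimum.

The height of the saddle point comes first. The blind forecast of 32.0 kcal/mol for the barrier in electronic energy above the reactant at its lowest located minimum at ωB97M-V/def2-TZVP//B3LYP-D3(BJ)/def2-SVP in the gas phase came out 2.2 kcal/mol too high. The calculation assigns the step a barrier of 29.8 kcal/mol in electronic energy above the reactant at its lowest located minimum at ωB97M-V/def2-TZVP//B3LYP-D3(BJ)/def2-SVP in the gas phase.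

The path has a zero of its own at its reactant end. From there, the same saddle point carries a barrier of 27.7 kcal/mol in electronic energy above the minimum at the reactant end of the path at ωB97M-V/def2-TZVP//B3LYP-D3(BJ)/def2-SVP in the gas phase.

The next question is the level, with the geometries kept. The barrier in electronic energy above the reactant at its lowest located minimum in the gas phase, always with the saddle point and the minima on both sides as optimised at B3LYP-D3(BJ)/def2-SVP, comes to 33.0 kcal/mol at B3LYP-D3(BJ)/def2-SVP, 31.6 kcal/mol at B3LYP-D3(BJ)/def2-TZVP, 33.5 kcal/mol at M06-2X/6-311+G(d,p), 30.5 kcal/mol at M06-2X/def2-TZVP and 29.8 kcal/mol at ωB97M-V/def2-TZVP. Set against the level of the geometry, going from B3LYP-D3(BJ)/def2-SVP to B3LYP-D3(BJ)/def2-TZVP//B3LYP-D3(BJ)/def2-SVP, in electronic energy in the gas phase, lowers the barrier, counted from the reactant at its lowest located minimum, by 1.4 kcal/mol. In the same comparison, going from B3LYP-D3(BJ)/def2-SVP to M06-2X/def2-TZVP//B3LYP-D3(BJ)/def2-SVP, in electronic energy in the gas phase, lowers the barrier, counted from the reactant at its lowest located minimum, by 2.5 kcal/mol. The last entry of that comparison is this: going from B3LYP-D3(BJ)/def2-SVP to M06-2X/6-311+G(d,p)//B3LYP-D3(BJ)/def2-SVP, in electronic energy in the gas phase, moves the barrier, counted from the reactant at its lowest located minimum, by 0.5 kcal/mol, which counts as about the same.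

The continuum media come last. Going from the gas phase to a conductor-like polarizable continuum model of toluene at B3LYP-D3(BJ)/def2-SVP, in electronic energy, moves the barrier, counted from the reactant at its lowest located minimum, by 0.6 kcal/mol, which counts as about the same. Going from the gas phase to the SMD (solvation model based on density) continuum model of toluene at B3LYP-D3(BJ)/def2-SVP, in electronic energy, moves the barrier, counted from the reactant at its lowest located minimum, by 0.7 kcal/mol, which counts as about the same. Going from the gas phase to the SMD (solvation model based on density) continuum model of acetonitrile at B3LYP-D3(BJ)/def2-SVP, in electronic energy, moves the barrier, counted from the reactant at its lowest located minimum, by 0.8 kcal/mol, which counts as about the same.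

That leaves where the step leads. The blind forecast of -21.0 kcal/mol for the reaction energy in electronic energy between the separate, relaxed molecules of the two sides at ωB97M-V/def2-TZVP//B3LYP-D3(BJ)/def2-SVP in the gas phase came out 11.8 kcal/mol too low. The step has a -9.2 kcal/mol reaction energy in electronic energy between the separate, relaxed molecules of the two sides at ωB97M-V/def2-TZVP//B3LYP-D3(BJ)/def2-SVP in the gas phase. The path has a -10.7 kcal/mol reaction energy in electronic energy between the minima at the two ends of the path at ωB97M-V/def2-TZVP//B3LYP-D3(BJ)/def2-SVP in the gas phase. The path also has a -8.4 kcal/mol reaction energy in electronic energy between the minima at the two ends of the path at B3LYP-D3(BJ)/def2-SVP in the gas phase.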